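`C[Si](C)(C)[N:4]=[N+:5]=[N-:6].C[C:7]#[C:8]c1ccoc1`

Two bonds have to be made, N4-C8 and N6-C7, and no bond has to break outright: `C[Si](C)(C)[N:4]=[N+:5]=[N-:6].C[C:7]#[C:8]c1ccoc1>>C[Si](C)(C)[n:4]1[n:5][n:6][c:7](C)[c:8]1-c1ccoc1`. I read the ends. N4 carries the trimethylsilyl group and N6 is the open end of the three-nitrogen chain. C8 carries the oxygen ring and C7 carries the methyl group. The triple bond between C7 and C8 is the other partner's reacting unit. In the product, N4, N5, N6, C7 and C8 close a five-membered ring.

As drawn, from left to right, this step is a 1,3-dipolar cycloaddition of an azide to an alkyne.

I fix the structures next. The saddle point and the minima on both sides were optimised at B3LYP-D3(BJ)/def2-SVP, and there the reacting atoms of the saddle point form a ring of five atoms. Every other level I use is a single point on those structures. What does each level do to the barrier of this saddle point? And how high is the barrier at each level? Energies are given in electronic energy at B3LYP-D3(BJ)/def2-SVP in the gas phase and a barrier is counted from the separated molecules, unless something else is named.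

I begin with the shifts and stay on the basis set of the geometry's own level. At B3LYP-D3(BJ)/def2-SVP, in electronic energy, the D3(BJ) dispersion term lowers the barrier, counted from the separated molecules, by 9.9 kcal/mol. I write that one down and turn to the next name, B3LYP/6-31G(d). From B3LYP-D3(BJ)/def2-SVP to B3LYP/6-31G(d)//B3LYP-D3(BJ)/def2-SVP the barrier, counted from the separated molecules, rises by 8.6 kcal/mol; both barriers are in electronic energy in the gas phase. The remaining name is a different functional with a different basis set. From B3LYP-D3(BJ)/def2-SVP to ωB97X-D/6-311+G(d,p)//B3LYP-D3(BJ)/def2-SVP the barrier, counted from the separated molecules, rises by 5.0 kcal/mol; both barriers are in electronic energy in the gas phase.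

Now the barriers themselves, in the same order of levels. My starting point is a barrier of 17.5 kcal/mol in electronic energy above the separated molecules at B3LYP-D3(BJ)/def2-SVP in the gas phase. The dispersion term comes off in the next entry, a barrier of 27.4 kcal/mol in electronic energy above the separated molecules at B3LYP/def2-SVP//B3LYP-D3(BJ)/def2-SVP in the gas phase. After that I note a barrier of 26.1 kcal/mol in electronic energy above the separated molecules at B3LYP/6-31G(d)//B3LYP-D3(BJ)/def2-SVP in the gas phase. The list of barriers closes with a barrier of 22.5 kcal/mol in electronic energy above the separated molecules at ωB97X-D/6-311+G(d,p)//B3LYP-D3(BJ)/def2-SVP in the gas phase.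

What about the two ends of the step, the separate molecules on each side? I keep the same order of levels here too. My page opens with a -63.7 kcal/mol reaction energy in electronic energy between the separate, relaxed molecules of the two sides at B3LYP-D3(BJ)/def2-SVP in the gas phase. Beside it I put a -53.0 kcal/mol reaction energy in electronic energy between the separate, relaxed molecules of the two sides at B3LYP/def2-SVP//B3LYP-D3(BJ)/def2-SVP in the gas phase. Then comes a -55.1 kcal/mol reaction energy in electronic energy between the separate, relaxed molecules of the two sides at B3LYP/6-31G(d)//B3LYP-D3(BJ)/def2-SVP in the gas phase. The final entry is a -66.7 kcal/mol reaction energy in electronic energy between the separate, relaxed molecules of the two sides at ωB97X-D/6-311+G(d,p)//B3LYP-D3(BJ)/def2-SVP in the gas phase.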